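`FC(F)(F)[CH:3]=[CH2:9].O=[N+]([O-])c1cccc([C:4](=[O:10])[O:6][OH:8])c1>>FC(F)(F)[C@H:3]1[CH2:9][O:8]1.O=[N+]([O-])c1cccc([C:4]([OH:10])=[O:6])c1`

`CC(=O)O[CH:3]=[CH2:9].O=[N+]([O-])c1cccc([C:4](=[O:10])[O:6][OH:8])c1>>CC(=O)O[C@H:3]1[CH2:9][O:8]1.O=[N+]([O-])c1cccc([C:4]([OH:10])=[O:6])c1`

The pair shown is made of two reactions of a single class: from left to right as drawn, an epoxidation of an alkene by a peracid (the Prilezhaev reaction) each time.

Both the trifluoromethyl member and the acetoxy member have the same peracid on the left-hand side and the same carboxylic acid on the right-hand side. Each left-hand side pairs that peracid with an alkene whose double bond joins C3 and C9. Each right-hand side pairs the acid with an epoxide, a three-membered ring of two carbons and one oxygen. The bond changes are the same in both members. Three bonds are new on the right-hand side: C9-O8 and C3-O8, which close the ring, and H8-O10, which makes the hydroxyl group of the acid. Two bonds are gone: O8-H8 and O8-O6. O8, the outer oxygen of the peracid group, is the epoxide oxygen on the right-hand side. C9-C3 drops to a single bond. At C4, O6-C4 rises to a double bond and C4-O10 drops to a single bond.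

The one group changed between the members is the group on C3. In the trifluoromethyl member it is trifluoromethyl, bonded through its carbon. In the acetoxy member it is acetoxy, bonded through its single-bonded oxygen. On the left-hand side this group sits directly on C3, an alkene carbon. On the right-hand side it sits directly on C3 as well, a ring carbon bonded to O8. C9 carries no such group.

Two reaction energies within 1.0 kcal/mol of each other are too close to call; otherwise the more negative one is named as the lower; for both members the reaction energy is taken between the separate, relaxed molecules of the two sides, right-hand side less left-hand side; the four numbers rest on the structures optimised in the gas phase; what is compared throughout is the electronic reaction energy at B3LYP-D3(BJ)/def2-SVP. The trifluoromethyl member's reaction energy in the gas phase amounts to -48.3 kcal/mol, the acetoxy member's to -49.5 kcal/mol, so that the acetoxy member lies 1.2 kcal/mol lower. The trifluoromethyl member has a reaction energy of -49.7 kcal/mol in a conductor-like polarizable continuum model of toluene, the acetoxy member one of -51.2 kcal/mol: the acetoxy member is lower in reaction energy by 1.5 kcal/mol. The difference, the acetoxy member's reaction energy less the trifluoromethyl member's, is itself a reaction energy: that of a formal exchange, the acetoxy member's reaction run forwards and the trifluoromethyl member's run backwards. Putting the conductor-like model of toluene in place of the gas phase shifts the trifluoromethyl member's reaction energy by -1.4 kcal/mol and the acetoxy member's by -1.7 kcal/mol; the difference was -1.2 kcal/mol and becomes -1.5 kcal/mol: a change of 0.3 kcal/mol. The count for this class covers 570 pairs built from 412 reactions: signs aside, the median is 1.5 kcal/mol for a reaction energy's shift and 0.2 kcal/mol for a difference's change, and 0.5 kcal/mol bounds the change in eight pairs out of ten; for the 314 pairs that can be ranked in the gas phase, the ranking in the conductor-like model of toluene is the same in 302, reversed in none and too close to call in 12; this pair is part of that count. For a pair of the class that was not counted, estimate the difference in the conductor-like model of toluene by the one in the gas phase; eight times out of ten the two lie within 0.5 kcal/mol; in 302 of the 314 ranked pairs the lower member stays the same; for a single reaction energy the median shift is 1.5 kcal/mol, two times the difference's 0.2 kcal/mol or more; what is measured is the change of medium, not the error of the continuum model. This pair: a change of 0.3 kcal/mol in the difference, within the 0.5 kcal/mol that covers eight pairs in ten; the acetoxy member stays the lower member, in the gas phase and in the conductor-like model of toluene.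

How often such an estimate holds was counted on some computed cases of the class; for further cases it may hold less often.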